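Someone holding only the structures looks at `FC(F)(F)[C@H:1]([CH:6]=[CH2:4])[C@H:7](c1ccccc1)[CH:3]=[CH2:5]>>FC(F)(F)/[CH:1]=[CH:6]\[CH2:4][CH2:5]/[CH:3]=[CH:7]\c1ccccc1` and sees a bond between two substituted carbons, with a phenyl group on C7 and a trifluoromethyl group on C1. As drawn, from left to right, this step is a Cope rearrangement. The drawing already settles which bonds are involved: C1-C7 breaks and C4-C5 forms, C6-C1 and C7-C3 each rise to a double bond, and C4-C6 and C3-C5 each drop to a single bond. What the drawing leaves open is how high the climb is and what the transition state looks like.

The forecaster reasoned that C7 would take on radical-like allylic character on the way up. The phenyl group should then conjugate with that centre and lower the barrier noticeably. The forecaster judged that the trifluoromethyl group on C1 would be a poor radical stabiliser, and it expected that group to leave the barrier roughly neutral or slightly raised. The forecaster assumed that the entropy lost in the cyclic transition state would be small. The forecaster expected the step to release energy overall, since two substituted alkenes would form, and it mistakenly took both to be conjugated, though only the one bearing the phenyl group is. It reasoned that a phenyl group at the cleaving bond should make the transition state somewhat dissociative. The breaking bond was thought to be long at that point, and the forming bond was expected to be still distant. The forecaster judged the geometry to be broadly symmetric all the same, and it concluded that the transition state should be central.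

For the energies, unless the sentence names something else, read every energy as free energy (low modes after Grimme, 1 M) at ωB97M-V/def2-TZVP on geometries from B3LYP-D3(BJ)/def2-SVP in the gas phase and every barrier as measured from the minimum at the reactant end of the path. The calculation gives a 36.8 kcal/mol barrier at ωB97M-V/def2-TZVP//B3LYP-D3(BJ)/def2-SVP in the gas phase, in free energy (low modes after Grimme, 1 M), above the minimum at the reactant end of the path. The blind forecast of 30.0 kcal/mol for the barrier in free energy (low modes after Grimme, 1 M) above the minimum at the reactant end of the path at ωB97M-V/def2-TZVP//B3LYP-D3(BJ)/def2-SVP in the gas phase lies 6.8 kcal/mol under the calculated value. The path runs in one stage. At that saddle point the reacting atoms form a ring of six atoms, and these lie roughly as in the chair form of cyclohexane, not as in its boat form.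

Now the two bonds that carry the reaction. The new bond arrives at C4-C5 measuring 1.55 Å at the product end of the path, and the optimised structure on the way there has C4-C5 measuring 2.18 Å at the transition state. The forecast of 2.30 Å for C4-C5 is 0.12 Å longer than the calculated value and counts as a hit. For the bond that breaks, the path sets out from C1-C7 measuring 1.57 Å at the reactant end of the path, and the optimised structure has C1-C7 measuring 2.16 Å at the transition state. The forecast of 2.10 Å for C1-C7 is 0.06 Å shorter than the calculated value and counts as a hit. C4-C5 at the transition state, 2.18 Å, and C1-C7, 2.16 Å, are about the same.

Lengths are one measure of how far the bonds have come, and bond orders are another. Here charges are IAO charges and bond orders are Wiberg bond orders in the IAO basis, at B3LYP-D3(BJ)/def2-SVP. The two bonds of the reaction stand at a C4-C5 bond order of 0.40 at the transition state and a C1-C7 bond order of 0.41. Of the four remaining bonds in the ring, two carry a C6-C1 bond order of 1.39 and a C7-C3 bond order of 1.37. The other two carry a C4-C6 bond order of 1.49 and a C3-C5 bond order of 1.50. In terms of progress, C4-C5 has made 41% of its change in bond order, and C1-C7 has made 56% of its change in bond order. The two forming and breaking bonds have made 49% of their change in bond order on average, with a synchronicity of 0.84 at the transition state. The blind forecast that the transition state would be central holds: this is a central transition state.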